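What did the forecaster have in front of it? It could see the structures and the bonds that change. It could see no number. I take the same seat and write the step down: `c1cc(ccc1OC)N(S(=O)(c1ccc(C)c(c1)[N+]([O-])=O)=O)C[C@](OC)([NH+:6]1CCCC1)[O-:7].[nH:8]1cccc[c:2]1=[O:1]>>S(c1cc([N+](=O)[O-])c(C)cc1)(N(c1ccc(OC)cc1)C[C@]([N:6]1CCCC1)([OH:7])OC)(=O)=O.[OH:1][c:2]1[n:8]cccc1`

What happens here is a proton relay by way of 2-pyridone that turns a zwitterionic tetrahedral adduct into the neutral one.

I read the drawing. In the substrate, O7 carries a negative charge. N6 carries a positive charge and also H6. Both stand on one carbon, which also bears a methoxy group. N6 is a ring nitrogen. The rest of the substrate is a sulfonamide with two aryl rings, and none of the changing bonds lies there. In the pyridone, H8 sits on N8 and O1 sits on C2. On the right side of the drawing, the former H8 sits on O7 and the former H6 sits on O1. N8 bears no hydrogen there, and O7 and N6 carry no charge. So two bonds form, O7-H8 and H6-O1. Two bonds break, N6-H6 and N8-H8. O1-C2 becomes a single bond.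

Now the forecaster's reasoning. The forecaster reasoned that the alkoxide oxygen O7 was by far the strongest base present. H8 should therefore be largely transferred at the transition state and sit close to O7. The forecaster judged that O1 would become strongly basic only once the pyridone had lost H8. H6 should therefore stand less far over, at the distance of a short, strong contact with O1. As for the barrier, the forecaster pictured a reactant with H8 drawn toward O7 and H6 drawn toward O1. It concluded that little reorganisation would be needed. The barrier should mainly reflect protons shifting within those tight contacts.

I turn to the calculation. OrbMol v2 (a neural network potential) produced geometries and energies. Gas-phase electronic energy is meant, measured from the starting minimum, unless noted; at the reactant end the molecules form a single complex.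

How large is the barrier? The computation finds a barrier of 4.4 kcal/mol. The blind forecast of 2.5 kcal/mol for the barrier lies 1.9 kcal/mol under the calculated value. For the whole step I note a reaction energy of -1.5 kcal/mol between the two end minima, where the products stay together as one complex. The path began from one starting conformer.

On to the geometry. I begin with the two bonds that break. The optimised structure has N6-H6 measuring 1.05 Å in the path's first minimum and N8-H8 at 1.05 Å at the path's reactant end. Next I look at the saddle point. N8-H8 at the transition state, 1.35 Å, is longer than N6-H6, 1.12 Å.

How far have the bonds changed there? GFN2-xTB supplied the bond orders, of Wiberg's kind. For the breaking pair, the calculation reports a bond order of 0.64 for N6-H6 at the saddle point and a bond order of 0.36 for N8-H8. The carbon-oxygen bond of the pyridone shows a bond order of 1.35 for O1-C2.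

Now O7 and H8. The saddle point shows a bond order of 0.51 for O7-H8 and O7-H8 at 1.15 Å at the saddle point. The forecast of 1.12 Å for O7-H8 is 0.03 Å shorter than the calculated value. I set beside it O7-H8 at 0.99 Å at the path's end.

That leaves O1 and H6. I read the product picture here, with an H6-O1 distance of 1.01 Å at the path's end. The transition state, for its part, has a bond order of 0.25 for H6-O1 at the saddle and H6-O1 at 1.40 Å at the saddle. The guess of 1.42 Å for H6-O1 is 0.02 Å longer than the calculated value. The potential imitates ωB97M-V/def2-TZVPD. The energy of the saddle point was lowered by three tenths of a kcal/mol, to agree with DFT on similar steps.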